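Which groups sit on or next to the reacting atoms in `C[C:2]#[N+:4][O-:9].O=C1C=C(F)C(=O)[CH:6]=[CH:7]1>>C[C:2]1=[N:4][O:9][C@@H:7]2C(=O)C=C(F)C(=O)[C@H:6]12`? The step drawn here, read from left to right, is a 1,3-dipolar cycloaddition of a nitrile oxide to an alkene.

The molecule `C[C:2]#[N+:4][O-:9]` is acetonitrile oxide. A methyl group sits on C2, N4 carries a positive formal charge and O9 carries a negative one.

What does the other reactant bring? The molecule `O=C1[CH:7]=[CH:6]C(=O)C(F)=C1` is a para-quinone with one fluorine on its six-membered ring. C6 and C7 are the carbons of one ring double bond; each bears one hydrogen and stands next to a ring carbonyl group. The fluorine sits on the ring's other double bond, on the carbon adjacent to the carbonyl group that neighbours C6.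

Which bonds are new on the product side? Two bonds form: C2-C6 and O9-C7.

Which bonds are gone? No link between two atoms disappears altogether. C6-C7 drops to a single bond, and C2-N4, drawn triple on the left, is drawn double on the right. The formal charges on N4 and O9 are gone as well.

What is the product? The molecule `C[C:2]1=[N:4][O:9][C@@H:7]2C(=O)C=C(F)C(=O)[C@H:6]12` is a single bicyclic structure. C2, N4, O9, C7 and C6 make up a new ring of five atoms, which shares C6-C7 with the six-membered ring. C6 and C7 are drawn as stereocentres.

Everything here is at B3LYP-D3(BJ)/def2-SVP in the gas phase, the geometries and harmonic frequencies too; both reaction energies are taken between the separate, relaxed molecules of the two sides, the reactant side's energy being taken off the product side's; in this class two molecules become one. For this step the calculation gives a reaction energy of -34.3 kcal/mol in electronic energy and of -30.7 kcal/mol with zero-point energy: its correction is +3.6 kcal/mol. The correction is a change in zero-point energy, the energy that every vibration keeps even at absolute zero: two molecules end as one, so free motion has turned into further vibrations, and the product side holds more zero-point energy.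

Across all classes, over 22,029 computed steps in which two molecules become one (none larger than 28 non-hydrogen atoms), the correction has a median of +4.5 kcal/mol, and four in five lie between +3.4 kcal/mol and +5.6 kcal/mol; a step of an unknown class can go by this: add 4.5 kcal/mol to its electronic reaction energy, give or take 1.1 kcal/mol. That count is mostly of cycloadditions, though, and a whole class of any kind can lie outside its margin. For the 1,539 steps counted in this class alone the correction has a median of +3.8 kcal/mol and spans +3.0 kcal/mol to +4.6 kcal/mol in four cases of five; this step lies inside that range. For a further step of the class: add 3.8 kcal/mol to its electronic reaction energy to obtain the one with zero-point energy; margin 0.8 kcal/mol, as far as that range reaches from the median; it is the correction's spread that the margin measures: how accurate the reaction energy is at this level is another matter.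

Worked on this step, the rule by the count of molecules gives -29.8 kcal/mol; computed: -30.7 kcal/mol; 0.9 kcal/mol apart, inside the count's margin of 1.1 kcal/mol. With the class known, -34.3 kcal/mol plus 3.8 kcal/mol comes to -30.5 kcal/mol, which leaves 0.2 kcal/mol to the computed -30.7 kcal/mol, inside the class's margin of 0.8 kcal/mol; here the class's rule comes nearer. This step's electronic reaction energy is better taken from ωB97M-V/def2-TZVP, which on the same geometries gives -41.5 kcal/mol.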